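`COC(=O)C[C:4](C)([CH3:2])[O:1][C:3](SC)=[S:9]`

Six atoms make up the ring in which the bonds change at the transition state: H2, C2, C4, O1, C3 and S9, taken in that order around the ring, in the reaction `COC(=O)C[C:4](C)([CH3:2])[O:1][C:3](SC)=[S:9]>>COC(=O)C[C:4](C)=[CH2:2].CS[C:3](=[O:1])[SH:9]`. As drawn, from left to right, this step is a Chugaev elimination. In the reactant, O1 joins C4 to C3, C3 carries a double bond to S9, and C2 is one of the two methyl carbons on C4. Reading around the ring, H2-S9 forms, while H2-C2 and C4-O1 break. C2-C4 rises to a double bond, O1-C3 rises to a double bond, and C3-S9 drops to a single bond. The ester group stands outside the ring, and one molecule becomes two.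

How high does this saddle point stand? One saddle point can be quoted in several kinds of energy and from more than one starting point, so which number belongs to which convention? What follows is electronic energy at ωB97M-V/def2-TZVP on geometries from B3LYP-D3(BJ)/def2-SVP in the gas phase, with each barrier counted from the reactant at its lowest located minimum, wherever nothing else is named. On that footing, the step carries a barrier that comes to 33.0 kcal/mol above the reactant at its lowest located minimum, in electronic energy at ωB97M-V/def2-TZVP//B3LYP-D3(BJ)/def2-SVP in the gas phase.

The bare electronic energy is the place to begin. Zero-point energy is the vibrational energy that a molecule retains in its ground vibrational state. Once it enters, the step carries a barrier that comes to 29.5 kcal/mol above the reactant at its lowest located minimum, in electronic energy with zero-point energy at ωB97M-V/def2-TZVP//B3LYP-D3(BJ)/def2-SVP in the gas phase. What happens when thermal terms enter as well? Next comes a barrier that comes to 29.5 kcal/mol above the reactant at its lowest located minimum, in enthalpy at ωB97M-V/def2-TZVP//B3LYP-D3(BJ)/def2-SVP in the gas phase. The free energy is the following stage of the account, and there the calculation finds a barrier that comes to 29.9 kcal/mol above the reactant at its lowest located minimum, in free energy (harmonic, 1 atm) at ωB97M-V/def2-TZVP//B3LYP-D3(BJ)/def2-SVP in the gas phase.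

Does the treatment of the low vibrational modes move that figure? The alternative treatment yields a barrier that comes to 29.6 kcal/mol above the reactant at its lowest located minimum, in free energy (low modes after Grimme, 1 atm) at ωB97M-V/def2-TZVP//B3LYP-D3(BJ)/def2-SVP in the gas phase. What of the standard state? The harmonic treatment, taken to the other standard state, yields a barrier that comes to 29.9 kcal/mol above the reactant at its lowest located minimum, in free energy (harmonic, 1 M) at ωB97M-V/def2-TZVP//B3LYP-D3(BJ)/def2-SVP in the gas phase. The treatment after Grimme, taken there too, yields a barrier that comes to 29.6 kcal/mol above the reactant at its lowest located minimum, in free energy (low modes after Grimme, 1 M) at ωB97M-V/def2-TZVP//B3LYP-D3(BJ)/def2-SVP in the gas phase.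

From where is all of this counted? The step begins from one reactant molecule, and there are no partners to separate. The minimum at the reactant end of the path is a starting point of its own. Counted from there, the step carries a barrier that comes to 29.9 kcal/mol above the minimum at the reactant end of the path, in electronic energy at ωB97M-V/def2-TZVP//B3LYP-D3(BJ)/def2-SVP in the gas phase.

Where does the step lead? The path ends with a reaction energy that comes to 3.5 kcal/mol between the minima at the two ends of the path, in electronic energy at ωB97M-V/def2-TZVP//B3LYP-D3(BJ)/def2-SVP in the gas phase. A second calculation has a reaction energy that comes to 2.4 kcal/mol between the minima at the two ends of the path, in electronic energy at B3LYP-D3(BJ)/def2-SVP in the gas phase.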